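`[H]/N=[C:5](/C)[NH:2][C:7](O)=[O:8]`

The bonds of this step change in a ring of four atoms at the saddle point, C5, N2, C7 and O8, and the reaction as drawn is `[H]/N=[C:5](/C)[NH:2][C:7](O)=[O:8]>>[H]/N=[C:5](/C)[O:8]/[C:7](O)=[N:2]/[H]`. In this step, as in every member of its class, a carbon-oxygen bond forms, a carbon-nitrogen bond breaks, a carbon-nitrogen single bond becomes a double bond and a carbon-oxygen double bond becomes a single bond; the members are steps that start from one molecule, all from two public data sets and recomputed here. The sorting looks at the changing bonds and at which of them share an atom, at nothing beyond in the molecule; the members hold up to 10 non-hydrogen atoms.

The starting molecule is an open chain with N2 as its link: N2 bears one hydrogen and joins C5 to C7. C5 bears a methyl group and a double bond to a second nitrogen, which carries one hydrogen of its own. C7 bears a hydroxyl group and a double bond to O8, and with N2 these make up a carbamic acid group. O8 is a terminal oxygen, bonded to C7 alone. In the step, C5-O8 forms, N2-C5 breaks, N2-C7 rises to a double bond and C7-O8 drops to a single bond. In the product O8 is the link, joining C5 to C7, and N2 stands at the end of the chain, double-bonded to C7 and bearing one hydrogen.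

In this class one molecule passes through the saddle point; its barriers here are measured from the minimum at the reactant end of the path, at B3LYP-D3(BJ)/def2-SVP, gas phase, on that level's own geometries and harmonic frequencies. The zero-point energy is the vibrational energy left at absolute zero; the saddle point's share less the starting point's is added to the electronic barrier. This step's barrier: 55.5 kcal/mol in electronic energy, 52.7 kcal/mol with zero-point energy; the correction is -2.8 kcal/mol. The class is counted over 111 steps: their median correction is -2.5 kcal/mol, and four in five of them fall between -2.8 kcal/mol and -1.6 kcal/mol; the step told here lies at the lower end of that range. To estimate a further step of this class, take 2.5 kcal/mol off its electronic barrier and expect to be within 0.9 kcal/mol, as for at least four in five counted steps. Tried on this step: 55.5 kcal/mol with 2.5 kcal/mol taken off comes to 53.0 kcal/mol; the calculation gives 52.7 kcal/mol: 0.3 kcal/mol off, inside the margin.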